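Student: What happens when these two molecules meet, and what does the step cost?

Tutor: Let us begin with the drawing, `Fc1c(F)c(F)c([N:4]=[N+:9]=[N-:6])c(F)c1F.CO/[CH:5]=[CH:3]/C=O>>CO[C@@H:5]1[N:4](c2c(F)c(F)c(F)c(F)c2F)[N:9]=[N:6][C@H:3]1C=O`. Partner A is `[N-:6]=[N+:9]=[N:4]c1c(F)c(F)c(F)c(F)c1F`, which bears N4, N6 and N9, and partner B is `CO/[CH:5]=[CH:3]/C=O`, which bears C3 and C5. Along the azide chain, N4 carries a benzene ring with five fluorine atoms, N9 stands in the middle, bonded to both other nitrogens, and N6 is the end nitrogen. In the alkene, C5 and C3 share the double bond. C5 bears a methoxy group and C3 bears the carbonyl group of the aldehyde, and each of these two carbons also carries one hydrogen.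

The step drawn here, read from left to right, is a 1,3-dipolar cycloaddition of an azide to an alkene.

Reading the two sides of the drawing, two bonds form, N4-C5 and N6-C3. The product holds a ring of five atoms. C5-C3 drops to a single bond, and N4-N9 drops to a single bond. That leaves several open questions. How long are the new bonds at the transition state? How far has each come? Which partner gives electrons? What does it cost to bend each partner into shape? How high is the barrier, and where does the step end?

Take the geometry now. The optimised saddle point has N4-C5 at 2.10 Å and N6-C3 at 2.13 Å at the transition state. The path ends with N4-C5 at 1.47 Å at the product end of the path and N6-C3 at 1.48 Å. To follow the progress of these bonds, a measure is needed: by bond order is meant the Wiberg bond order in the IAO basis, by charge the IAO charge, at B3LYP-D3(BJ)/def2-SVP. On that measure, N4-C5 has made 35% of its change in bond order at the transition state, and N6-C3 has made 39% of its change in bond order. Among the bonds already present, the path passes through a C5-C3 bond order of 1.33 and an N4-N9 bond order of 1.34. On average the two forming bonds stand at 37% of their change in bond order, and the transition state is early. Along the path the bonds change in one stage.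

Now the electrons. Partner B has given up 0.11 e of charge at the transition state, and partner A has taken up 0.11 e of charge at the transition state. Among the frontier orbitals, the gap from the HOMO of partner B to the LUMO of partner A at B3LYP-D3(BJ)/def2-SVP, 5.0 eV, is smaller than the gap from the HOMO of partner A to the LUMO of partner B at B3LYP-D3(BJ)/def2-SVP, 5.6 eV.

Next come the energies: what follows is electronic energy at ωB97M-V/def2-TZVP on geometries from B3LYP-D3(BJ)/def2-SVP in the gas phase, with each barrier counted from the separated molecules, wherever nothing else is named. What about the price of bending the two partners? The 24.1 kcal/mol of electronic energy to distort partner A, the 8.9 kcal/mol of electronic energy to distort partner B and the electronic interaction energy of -21.2 kcal/mol between them add up to the barrier of 11.8 kcal/mol in electronic energy above the separated molecules at B3LYP-D3(BJ)/def2-SVP in the gas phase. For the climb as a whole, the calculation gives a barrier of 18.5 kcal/mol in electronic energy above the separated molecules at ωB97M-V/def2-TZVP//B3LYP-D3(BJ)/def2-SVP in the gas phase. The step ends with a -24.0 kcal/mol reaction energy in electronic energy between the separate, relaxed molecules of the two sides at ωB97M-V/def2-TZVP//B3LYP-D3(BJ)/def2-SVP in the gas phase.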